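Take the drawing first: `CC(=O)Oc1cccc([C:7]#[N+:9][S-:4])c1.Br[C:5]#[CH:1]>>CC(=O)Oc1cccc(-[c:7]2[n:9][s:4][cH:1][c:5]2Br)c1`. On the left, C7 carries the aryl ring, and that ring has an ester group in the meta position. C7 is triply bonded to N9, which bears the plus charge, and S4 at the far end bears the minus charge. The other molecule is very small: bromine sits on C5 and hydrogen on C1. The new bonds are C7-C5 and S4-C1. C7-N9 and C5-C1, both drawn triple on the left, are ring bonds on the right. The product has a five-membered ring with nitrogen and sulfur side by side, and its bromine stands on the ring carbon next to the one holding the aryl group.

The step drawn here, read from left to right, is a 1,3-dipolar cycloaddition of a nitrile sulfide to an alkyne.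

The forecaster reasoned that a soft dipole with a polarisable sulfur end should react readily with this alkyne. The forecaster expected a strongly negative reaction energy, since a high-energy dipole and an alkyne would end up as an aromatic ring with two new sigma bonds.

How high is the step? To fix the terms, energies are given in electronic energy at ωB97M-V/def2-TZVP//B3LYP-D3(BJ)/def2-SVP in the gas phase, unless something else is named, and a barrier is counted from the separated molecules. The calculation finds a barrier of 10.2 kcal/mol in electronic energy above the separated molecules at ωB97M-V/def2-TZVP//B3LYP-D3(BJ)/def2-SVP in the gas phase. The blind forecast of 9.5 kcal/mol for the barrier in electronic energy above the separated molecules at ωB97M-V/def2-TZVP//B3LYP-D3(BJ)/def2-SVP in the gas phase came out 0.7 kcal/mol too low, which counts as a hit.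

From where should the count start? A second count gives a barrier of 17.5 kcal/mol in electronic energy above the complex of the two partners at ωB97M-V/def2-TZVP//B3LYP-D3(BJ)/def2-SVP in the gas phase. The same question can also be put to the method that produced the structures. Counted from the complex of the two partners the barrier in electronic energy at B3LYP-D3(BJ)/def2-SVP in the gas phase is 8.1 kcal/mol higher than counted from the separated molecules. One caution: in a basis of this size each partner borrows the other's basis functions once the two are close, which lowers the complex and the transition state by a few kcal/mol against the separated molecules (basis-set superposition).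

Now keep the structures and change the method. How far does the number move? Keeping the structures of the saddle point and of the minima on both sides as B3LYP-D3(BJ)/def2-SVP gave them, the barrier in electronic energy above the separated molecules in the gas phase is 7.7 kcal/mol at B3LYP-D3(BJ)/def2-SVP, 7.5 kcal/mol at PBE0-D3(BJ)/def2-SVP, 8.4 kcal/mol at PBE0-D3(BJ)/def2-TZVP, 13.0 kcal/mol at ωB97X-D/def2-TZVP and 10.2 kcal/mol at ωB97M-V/def2-TZVP. Each entry can be set against the method that made the structures. For the first swap, in electronic energy in the gas phase, the change from B3LYP-D3(BJ)/def2-SVP to PBE0-D3(BJ)/def2-SVP//B3LYP-D3(BJ)/def2-SVP moves the barrier, counted from the separated molecules, by 0.1 kcal/mol, which counts as about the same. The next swap is the basis set: in electronic energy in the gas phase, the change from B3LYP-D3(BJ)/def2-SVP to PBE0-D3(BJ)/def2-TZVP//B3LYP-D3(BJ)/def2-SVP moves the barrier, counted from the separated molecules, by 0.8 kcal/mol, which counts as about the same. The third swap is the functional: in electronic energy in the gas phase, the change from B3LYP-D3(BJ)/def2-SVP to ωB97X-D/def2-TZVP//B3LYP-D3(BJ)/def2-SVP raises the barrier, counted from the separated molecules, by 5.3 kcal/mol.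

Solvent comes last, with two models for each of two solvents. Going from the gas phase to a conductor-like polarizable continuum model of acetonitrile at B3LYP-D3(BJ)/def2-SVP, in electronic energy, raises the barrier, counted from the separated molecules, by 1.7 kcal/mol, and going from the gas phase to the SMD (solvation model based on density) continuum model of acetonitrile at B3LYP-D3(BJ)/def2-SVP, in electronic energy, raises the barrier, counted from the separated molecules, by 1.5 kcal/mol. Going from the gas phase to a conductor-like polarizable continuum model of toluene at B3LYP-D3(BJ)/def2-SVP, in electronic energy, moves the barrier, counted from the separated molecules, by 0.8 kcal/mol, which counts as about the same, and going from the gas phase to the SMD (solvation model based on density) continuum model of toluene at B3LYP-D3(BJ)/def2-SVP, in electronic energy, raises the barrier, counted from the separated molecules, by 1.4 kcal/mol.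

That leaves where the step leads. The path ends with a -84.1 kcal/mol reaction energy in electronic energy between the minima at the two ends of the path at ωB97M-V/def2-TZVP//B3LYP-D3(BJ)/def2-SVP in the gas phase. It also carries a -75.2 kcal/mol reaction energy in electronic energy between the minima at the two ends of the path at B3LYP-D3(BJ)/def2-SVP in the gas phase. The separated sides have a -91.4 kcal/mol reaction energy in electronic energy between the separate, relaxed molecules of the two sides at ωB97M-V/def2-TZVP//B3LYP-D3(BJ)/def2-SVP in the gas phase. The blind forecast of -66.0 kcal/mol for the reaction energy in electronic energy between the separate, relaxed molecules of the two sides at ωB97M-V/def2-TZVP//B3LYP-D3(BJ)/def2-SVP in the gas phase came out 25.4 kcal/mol too high.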